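`CC(=O)/[CH:9]=[N+:2](/C)[O-:3].COC[CH:4]=[CH2:8]`

Five atoms make up the ring in which the bonds change: C9, N2 and O3 of the dipole `CC(=O)/[CH:9]=[N+:2](/C)[O-:3]`, and C4 and C8 of the alkene `COC[CH:4]=[CH2:8]`. C9 bears the acetyl group and a hydrogen, N2 the methyl group and C4 the methoxymethyl group, whereas C8 is a methylene end. What can be read from these drawings alone? C9 and O3 are the two ends of the dipole, C4 and C8 the two ends of the alkene double bond, and each dipole end must find an alkene end. That leaves two ways of pairing them.

In one, drawn as `CC(=O)/[CH:9]=[N+:2](/C)[O-:3].COC[CH:4]=[CH2:8]>>COC[C@H:4]1[O:3][N:2](C)[C@H:9](C(C)=O)[CH2:8]1`, C9-C8 and O3-C4 form, and the substituted carbon C4 ends up at oxygen. In the other, drawn as `CC(=O)/[CH:9]=[N+:2](/C)[O-:3].COC[CH:4]=[CH2:8]>>COC[C@@H:4]1[C@@H:9](C(C)=O)[N:2](C)[O:3][CH2:8]1`, C9-C4 and O3-C8 form, and C4 ends up at carbon. In both pairings C9-N2 drops to a single bond, and C4-C8 drops to a single bond. Each pairing comes in two shapes, which gives four paths by name: endo substituted carbon at oxygen, endo substituted carbon at carbon, exo substituted carbon at oxygen and exo substituted carbon at carbon. Endo means that the methoxymethyl group points to the side of the dipole's middle atom, exo away from it. The two exo products are `COC[C@H]1C[C@@H](C(C)=O)N(C)O1` and `COC[C@@H]1CON(C)[C@@H]1C(C)=O`.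

Three things have to be known. How far have the new bonds come at each transition state? How high is each barrier? And can the barriers tell these four paths apart at all?

Talk of how far a bond has come needs a yardstick: the bond orders are of Wiberg's kind, in the IAO basis and the charges are IAO charges, at B3LYP-D3(BJ)/def2-SVP. With C4 going to oxygen, C9-C8 stands at 40% of its change in bond order at the transition state of the endo substituted carbon at oxygen path, and O3-C4 stands at 38% of its change in bond order. The exo path of that pairing has its own figures: C9-C8 stands at 40% of its change in bond order at the transition state of the exo substituted carbon at oxygen path, and O3-C4 stands at 38% of its change in bond order. With C4 going to carbon, C9-C4 stands at 40% of its change in bond order at the transition state of the endo substituted carbon at carbon path, and O3-C8 stands at 42% of its change in bond order. For the exo path of that pairing, C9-C4 stands at 39% of its change in bond order at the transition state of the exo substituted carbon at carbon path, and O3-C8 stands at 42% of its change in bond order.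

Now the heights. Unless the sentence names something else, read every energy as electronic energy at ωB97M-V/def2-TZVP on geometries from B3LYP-D3(BJ)/def2-SVP in the gas phase and every barrier as measured from the separated molecules. The endo path with C4 at oxygen has a barrier of 12.8 kcal/mol in electronic energy above the separated molecules at ωB97M-V/def2-TZVP//B3LYP-D3(BJ)/def2-SVP in the gas phase on the endo substituted carbon at oxygen path. Its exo counterpart shows a barrier of 11.8 kcal/mol in electronic energy above the separated molecules at ωB97M-V/def2-TZVP//B3LYP-D3(BJ)/def2-SVP in the gas phase on the exo substituted carbon at oxygen path. With C4 at carbon, the endo path comes to a barrier of 11.7 kcal/mol in electronic energy above the separated molecules at ωB97M-V/def2-TZVP//B3LYP-D3(BJ)/def2-SVP in the gas phase on the endo substituted carbon at carbon path. The exo path of that pairing has a barrier of 12.0 kcal/mol in electronic energy above the separated molecules at ωB97M-V/def2-TZVP//B3LYP-D3(BJ)/def2-SVP in the gas phase on the exo substituted carbon at carbon path.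

Do these four numbers separate? The four barriers span a range of 1.1 kcal/mol between the lowest and the highest value of the barrier in electronic energy above the separated molecules at ωB97M-V/def2-TZVP//B3LYP-D3(BJ)/def2-SVP in the gas phase in the series. Two of them need checking: the barrier in electronic energy above the separated molecules at ωB97M-V/def2-TZVP//B3LYP-D3(BJ)/def2-SVP in the gas phase of the endo substituted carbon at carbon path and that of the exo substituted carbon at oxygen path lie 0.1 kcal/mol apart, which counts as about the same. For that pair, the endo substituted carbon at carbon path and the exo substituted carbon at oxygen path lie too close to name a winner. Between the two endo paths, the barrier in electronic energy above the separated molecules at ωB97M-V/def2-TZVP//B3LYP-D3(BJ)/def2-SVP in the gas phase on the endo substituted carbon at oxygen path, 12.8 kcal/mol, is higher than that on the endo substituted carbon at carbon path, 11.7 kcal/mol. Between the two exo paths, the barrier in electronic energy above the separated molecules at ωB97M-V/def2-TZVP//B3LYP-D3(BJ)/def2-SVP in the gas phase on the exo substituted carbon at carbon path, 12.0 kcal/mol, and that on the exo substituted carbon at oxygen path, 11.8 kcal/mol, are about the same. And the two paths with C4 at carbon? The barrier in electronic energy above the separated molecules at ωB97M-V/def2-TZVP//B3LYP-D3(BJ)/def2-SVP in the gas phase of the endo substituted carbon at carbon path and that of the exo substituted carbon at carbon path lie 0.3 kcal/mol apart, which counts as about the same.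

Does anything at the transition states tell the paths apart? Is one new bond out in front? With C4 at oxygen, at the transition state of the endo substituted carbon at oxygen path, C9-C8 and O3-C4 are about equally far along, and C9-C8 and O3-C4 are about equally far along at the transition state of the exo substituted carbon at oxygen path. With C4 at carbon, at the transition state of the endo substituted carbon at carbon path, O3-C8 and C9-C4 are about equally far along, and O3-C8 and C9-C4 are about equally far along at the transition state of the exo substituted carbon at carbon path.

Where on its path does each transition state stand? For the oxygen pairing, the transition state of the endo substituted carbon at oxygen path is early, and the transition state of the exo substituted carbon at oxygen path is early. For the carbon pairing, the transition state of the endo substituted carbon at carbon path is central, and the transition state of the exo substituted carbon at carbon path is central.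

Charge is a further place to look. The endo path with C4 at oxygen carries -0.32 e on C8 at the transition state of the endo substituted carbon at oxygen path, and the endo path with C4 at carbon carries -0.21 e on C8 at the transition state of the endo substituted carbon at carbon path. On C4, those two paths carry -0.08 e on C4 at the transition state of the endo substituted carbon at oxygen path and -0.19 e on C4 at the transition state of the endo substituted carbon at carbon path.

What of the products? In rising order of the reaction energy in electronic energy between the separate, relaxed molecules of the two sides at ωB97M-V/def2-TZVP//B3LYP-D3(BJ)/def2-SVP in the gas phase: the exo substituted carbon at oxygen path, -37.0 kcal/mol, and the endo substituted carbon at oxygen path, -36.3 kcal/mol, about the same; the endo substituted carbon at carbon path, -35.0 kcal/mol, and the exo substituted carbon at carbon path, -34.7 kcal/mol, about the same.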